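Student: Which bonds change when this bridged molecule gives off dinitrogen?

Tutor: The bonds to read off `CC[C@H]1[C@H](C=O)[C@@:2]2(C)[N:6]=[CH:9][C@@H:5]1[N:7]=[N:1]2>>CC[C@H]1[C@H](C=O)[C:2](C)=[N:6][CH:9]=[CH:5]1.[N:7]#[N:1]` are C2-N1 and N7-C5, and both break. The step drawn here, read from left to right, is a retro-Diels-Alder loss of dinitrogen from the bridged adduct of an azine and an alkene or allene. The reactant is a bicycle with two bridgehead carbons, C2 and C5, joined by three bridges of two atoms each. One bridge is N1 and N7, linked by a double bond, with N1 on C2 and N7 on C5. The second is N6 and C9, also linked by a double bond, with N6 on C2 and C9 on C5. The third is a pair of saturated carbons, one bearing a formyl group and bonded to C2, the other bearing an ethyl group and bonded to C5. C2 bears a methyl group, while C5 and C9 each bear a hydrogen. N1 and N7 leave as dinitrogen, in which N1-N7 rises to a triple bond. The other product is a single six-membered ring containing N6: C2-N6 rises to a double bond, C5-C9 rises to a double bond, and C9-N6 drops to a single bond. The two barriers are taken from the reactant at its lowest located minimum; one level serves throughout, B3LYP-D3(BJ)/def2-SVP in the gas phase, for geometries and harmonic frequencies too; in this class one molecule passes through the saddle point. Vibrations keep half a quantum each even at absolute zero: the zero-point energy; its change on the way to the saddle point goes into the barrier. The electronic barrier of this step, 7.6 kcal/mol, becomes 5.8 kcal/mol with zero-point energy: the correction amounts to -1.8 kcal/mol. A median correction of -1.9 kcal/mol comes from 562 counted steps of the class; the range -2.0 kcal/mol to -1.7 kcal/mol covers four of five; the step told here lies inside that range. The class's lesson for a further step: electronic barrier less 1.9 kcal/mol for the barrier with zero-point energy; a margin of 0.2 kcal/mol covered at least four in five counted steps. Here: 7.6 kcal/mol less 1.9 kcal/mol leaves 5.7 kcal/mol, against 5.8 kcal/mol computed: 0.1 kcal/mol apart, inside the margin.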